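`CS[Si:1]SC.C1CC1[SiH3:9]`

Student: What happens to the hydrogen in this step, and what does the step cost?

Tutor: Where does H9 stand at the moment the two silicon atoms meet? Start from the drawing: `CS[Si:1]SC.C1CC1[SiH3:9]>>CS[SiH:1](SC)[SiH2:9]C1CC1`. As drawn, from left to right, this step is an insertion of a silylene into the Si-H bond of a hydrosilane. The silylene in this step bears two groups bonded through sulfur on its silicon. To keep the two molecules apart in what comes next, note that partner A is `CS[Si:1]SC`, which bears Si1, and partner B is `[SiH3:9]C1CC1`, which bears H9 and Si9.

Read the structures now. In partner A, Si1 carries two sulfur atoms, each with a methyl group, and no hydrogen. The ring in partner B has three carbon atoms. That ring stands on Si9, which also carries H9 and two other hydrogens. Two bonds form, Si1-Si9 and Si1-H9, and one breaks, Si9-H9. So H9 passes from Si9 to Si1. Three things stay open. How far has each bond come at the saddle point? Which partner gives up electrons? How high is the climb, and where does the step end?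

Geometry comes first. The optimised saddle point has lengths of 2.45 Å for Si1-Si9 and 1.67 Å for Si1-H9 and 1.74 Å for Si9-H9 at the transition state. For scale, the path opens with Si9-H9 measuring 1.49 Å at the reactant end of the path. At its other end stand Si1-Si9 measuring 2.35 Å at the product end of the path and Si1-H9 measuring 1.49 Å.

To judge progress we need a measure: the bond orders are of Wiberg's kind, in the IAO basis and the charges are IAO charges, at B3LYP-D3(BJ)/def2-SVP. At the saddle point the calculation has a bond order of 0.56 for Si1-Si9 at the transition state, a bond order of 0.58 for Si1-H9 and a bond order of 0.36 for Si9-H9. On average the three forming and breaking bonds stand at 62% of their change in bond order, and the saddle point is late. Now back to H9: at the transition state, Si1-H9 and Si9-H9 are about equally far along. And the two bonds at Si1? Along the path Si1-H9 and Si1-Si9 change together, and the path has a single stage.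

Which partner gives electrons? Partner B has given up 0.15 e of charge at the transition state, and partner A has taken up 0.15 e of charge at the transition state.

Now for the energies. The level is ωB97M-V/def2-TZVP//B3LYP-D3(BJ)/def2-SVP in the gas phase, the energies are given in electronic energy and a barrier is counted from the complex of the two partners, unless something else is named. The climb in the calculation is a barrier that comes to 17.4 kcal/mol above the complex of the two partners, in electronic energy at ωB97M-V/def2-TZVP//B3LYP-D3(BJ)/def2-SVP in the gas phase. What does it cost to bend each partner into its shape at the saddle point? The electronic distortion energy of partner B at B3LYP-D3(BJ)/def2-SVP in the gas phase, 21.0 kcal/mol, is larger than that of partner A, 15.5 kcal/mol. Where does the step end? The calculation closes it with a reaction energy that comes to -25.5 kcal/mol between the minima at the two ends of the path, in electronic energy at ωB97M-V/def2-TZVP//B3LYP-D3(BJ)/def2-SVP in the gas phase.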